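`Fc1cccc([C:4]#[N+:6][S-:3])c1.C[C:1]#[C:9]Br`

C4-C1 and S3-C9 are the two bonds that have to be made in `Fc1cccc([C:4]#[N+:6][S-:3])c1.C[C:1]#[C:9]Br>>C[c:1]1[c:4](-c2cccc(F)c2)[n:6][s:3][c:9]1Br`. The step drawn here, read from left to right, is a 1,3-dipolar cycloaddition of a nitrile sulfide to an alkyne. On the left stand two molecules. The nitrile sulfide `Fc1cccc([C:4]#[N+:6][S-:3])c1` is a three-atom unit with C4 and S3 at its ends and N6 between them; N6 carries a formal positive charge and S3 a formal negative charge. C4 bears a phenyl ring with a fluorine atom in the meta position. The alkyne `C[C:1]#[C:9]Br`, bromopropyne, has a methyl group on C1 and a bromine atom on C9. Of the two possible orientations of this alkyne, the one drawn places the methyl group next to the aryl group in the product and the bromine atom next to the ring sulfur. On the right stands one molecule, the isothiazole `C[c:1]1[c:4](-c2cccc(F)c2)[n:6][s:3][c:9]1Br`, which contains every atom of both reactants. Its ring is neutral and five-membered, made up of three carbons, one nitrogen and one sulfur. The formal charges of N6 and S3 are gone. C4-N6, a triple bond in the nitrile sulfide, drops to a double bond in a Kekulé drawing of the ring. C1-C9, a triple bond in the alkyne, drops to a double bond in that drawing too. Geometries, harmonic frequencies and energies are all computed at B3LYP-D3(BJ)/def2-SVP in the gas phase; the class is one in which two molecules become one; the two reaction energies told here are taken between the separate, relaxed molecules of the two sides, as the product side's energy less the reactant side's; free energies are for ideal gases at 298.15 K, each species at 1 atm. For this step the calculation gives a reaction energy of -80.3 kcal/mol in electronic energy and of -63.2 kcal/mol in free energy: its correction is +17.1 kcal/mol. By itself the entropy term is +14.7 kcal/mol: of two molecules' translation and rotation only one molecule's is left in the product; beside the entropy term stands +2.4 kcal/mol of zero-point energy and thermal enthalpy. Class aside, over 22,021 computed steps in which two molecules become one, none larger than 28 non-hydrogen atoms, around a median of +18.1 kcal/mol, four in five of the corrections lie from +16.1 kcal/mol to +19.7 kcal/mol; without a class to go by, the estimate is the electronic reaction energy plus 18.1 kcal/mol, give or take 2.0 kcal/mol. That count is mostly of cycloadditions, though, and a whole class of any kind can lie outside its margin, often at about 15 kcal/mol. In this one class 396 steps are counted: median correction +17.4 kcal/mol, four fifths of them between +15.9 kcal/mol and +19.4 kcal/mol; this step's own correction lies inside that range. With the class known, add 17.4 kcal/mol to a further step's electronic reaction energy to get the one in free energy, with a margin of 2.0 kcal/mol (how far that range reaches from its median); both margins are on the correction between the two kinds of energy, neither on the level's own error. Here the rule by the count of molecules yields -62.2 kcal/mol and the calculation -63.2 kcal/mol: a gap of 1.0 kcal/mol, inside that rule's margin of 2.0 kcal/mol. By the class's rule the estimate is -80.3 kcal/mol plus 17.4 kcal/mol, or -62.9 kcal/mol: a gap of 0.3 kcal/mol to the computed -63.2 kcal/mol, inside that rule's margin of 2.0 kcal/mol; here the class's rule comes nearer. This step's electronic reaction energy is better taken from ωB97M-V/def2-TZVP, which on the same geometries gives -88.2 kcal/mol.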